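How far along its path does the saddle point of this step lie, and where does that place it among the steps of its class?

At the reactant end of the path, where no bond has started to change, the reaction as drawn is `C=CC[N+:1](=[CH2:8])[O-:4].C[C:6](C=O)=[CH2:7]>>C=CC[N:1]1[CH2:8][C@:6](C)(C=O)[CH2:7][O:4]1`. As drawn, from left to right, this step is a 1,3-dipolar cycloaddition of a nitrone to an alkene.

The nitrone `C=CC[N+:1](=[CH2:8])[O-:4]` holds a chain of three reacting atoms, C8, N1 and O4. C8 is a methylene end, doubly bonded to N1, and bears two hydrogens and no other group. N1 carries a formal positive charge, and O4, singly bonded to N1, carries a formal negative charge. Besides C8 and O4, N1 bears an allyl group, attached through its methylene carbon; the terminal carbon-carbon double bond of that group is drawn unchanged in the product.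

The alkene `[CH2:7]=[C:6](C)C=O` offers the double bond C6-C7. C7 is a methylene end with two hydrogens and no other group. C6 bears both substituents of the alkene, a methyl group and an aldehyde group, and the carbon-oxygen double bond of the aldehyde group is also drawn unchanged in the product.

Two bonds form. C8-C6 joins the methylene end of the nitrone to the substituted carbon of the alkene, and O4-C7 joins the oxygen of the nitrone to the methylene end of the alkene. In the same step C8-N1 drops to a single bond, and C6-C7 drops to a single bond. N1-O4 is drawn as a single bond on both sides of the arrow. The formal charges on N1 and O4 are gone in the product `C=CCN1C[C@](C)(C=O)CO1`.

The product holds a five-membered ring. That ring runs from N1 through C8, C6, C7 and O4 and back to N1, so the nitrogen and the oxygen remain neighbours. C6 is now bonded to four carbons, C8, C7, the methyl carbon and the aldehyde carbon, and its configuration is drawn as a defined one. N1 keeps its allyl group.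

At the saddle point the reacting atoms form a ring of five atoms, and the transition state is exo, with the carbonyl group of the aldehyde s-trans to the reacting double bond C6-C7.

Counted from the complex of the two partners, the energies are electronic, at B3LYP-D3(BJ)/def2-SVP in the gas phase; how far a bond has come is measured by the share made of its change in Wiberg bond order from end to end of the path. The barrier comes to 13.1 kcal/mol, the reaction energy to -17.9 kcal/mol. The saddle point in numbers: C8-C6 2.22 Å (bond order 0.35) and O4-C7 1.95 Å (bond order 0.46). The 415 steps of its class, computed alike, have a median of 39% for how far the two forming bonds have come at the saddle point, and eight of ten lie between 30% and 42%; here it is 42% on the mean: this step lies at the upper edge of that span, within a point of its end. Up to a reaction energy of -20.9 kcal/mol, their median, these steps make up the more downhill half, with saddle points at a median of 37%; the other half at 41%: in this class the bonds have come less far at the saddle points of the more downhill steps; this step is of the less downhill half. Beside two other classes computed alike, from the most downhill on, each with its median reaction energy and the median of how far the bonds have come at its saddle points: a 1,3-dipolar cycloaddition of a diazo compound to an alkyne, 233 steps: -44.0 kcal/mol, 27%; this step's class, 415 steps: -20.9 kcal/mol, 39%; a [2+2] cycloreversion of a beta-lactam to an alkene and an isocyanate, 34 steps: +13.8 kcal/mol, 66%. Eight of ten or more of the steps of this step's class keep within 9 points of its median; allow for as much on a next step of the class; less far the more downhill that next step is.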